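`C[C:6](C)=[S+:1][O-:5].C[C:3]#[CH:9]>>C[C:6]1(C)[S:1][O:5][C:3](C)=[CH:9]1`

`C[C:6](C)=[S+:1][O-:5].FC(F)[C:3]#[CH:9]>>C[C:6]1(C)[S:1][O:5][C:3](C(F)F)=[CH:9]1`

The two reactions shown share their class: either one, taken from left to right as drawn, is a 1,3-dipolar cycloaddition of a sulfine (a thiocarbonyl oxide) to an alkyne.

A single group separates the two reactions: the methyl member carries a methyl group on C3, and the difluoromethyl member carries a difluoromethyl group on that atom. The left-hand side of each reaction holds two molecules. One is the same sulfine in both: C6 bears two methyl groups and a double bond to S1, S1 bears a positive formal charge and is bonded to O5, and O5 bears a negative formal charge. The other is a terminal alkyne, with a triple bond between C3 and C9 and a hydrogen on C9. The right-hand side of each reaction is one molecule, a five-membered ring of C6, S1, O5, C3 and C9, free of formal charges. In both members the right-hand side has two bonds that the left-hand side has not: C6-C9 and O5-C3. C6-S1 drops to a single bond, and C9-C3 drops to a double bond. On both sides the changed group is bonded directly to C3, an atom whose bonds change: on the left-hand side to an alkyne carbon, on the right-hand side to a ring carbon that holds O5-C3.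

Lower means further towards the negative; at 1.0 kcal/mol or less apart, two reaction energies are too close to call; the four reaction energies are electronic energies, computed at B3LYP-D3(BJ)/def2-SVP; one definition serves both members: right-hand side less left-hand side, taken between the separate, relaxed molecules of the two sides; structures are not part of the comparison: reactants and products are the gas-phase ones in both media. In the gas phase the methyl member shows a reaction energy of -59.7 kcal/mol, the difluoromethyl member one of -63.0 kcal/mol: the difluoromethyl member is lower in reaction energy by 3.3 kcal/mol. The methyl member has a reaction energy of -56.7 kcal/mol in a conductor-like polarizable continuum model of toluene, the difluoromethyl member one of -60.2 kcal/mol: a difference of 3.5 kcal/mol, and the difluoromethyl member lies lower. On paper, the difluoromethyl member's reaction forwards and the methyl member's backwards add up to an exchange, whose energy is the difluoromethyl member's reaction energy less the methyl member's. Putting the conductor-like model of toluene in place of the gas phase shifts the methyl member's reaction energy by +3.0 kcal/mol and the difluoromethyl member's by +2.8 kcal/mol; with its sign, the difference is -3.3 kcal/mol before and -3.5 kcal/mol after the change, 0.2 kcal/mol apart. From 461 reactions of this class 566 pairs were formed and counted: 0.3 kcal/mol is the median size of a difference's change, 2.5 kcal/mol that of a reaction energy's shift; in eight pairs out of ten the change is 0.5 kcal/mol or less; 435 pairs can be ranked in the gas phase, and in the conductor-like model of toluene the ranking is unchanged in 422, reversed in none and lost, as too close, in 13; that count includes this pair. Given a further pair from this class, take the difference in the conductor-like model of toluene to be its value in the gas phase: within 0.5 kcal/mol of that value eight times out of ten; of the 435 ranked pairs the ranking survives in 422; single reaction energies are shifted at least twice as much, 2.5 kcal/mol against 0.3 kcal/mol in the median; the 0.5 kcal/mol reflects how the differences scatter, not how accurate the continuum model is. Carried over unchanged, this pair's difference would be off by 0.2 kcal/mol, within the 0.5 kcal/mol allowed; and the difluoromethyl member keeps the lower reaction energy from the gas phase to the conductor-like model of toluene.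

How often such an estimate holds was counted on some computed cases of the class; for further cases it may hold less often.

Oxidised sulfur needs a larger basis than def2-SVP. B3LYP-D3(BJ)/def2-SVP puts the gas-phase reaction energies too low: on the same geometries ωB97M-V/def2-TZVP gives -48.9 kcal/mol for the methyl member and -51.5 kcal/mol for the difluoromethyl member.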